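How high is the barrier of the step below? A full answer begins with the drawing, and the energies come last. The step joins an aryl iodide and a copper complex: `O=c1oc2cc[c:1]([I:3])cc2c(=S)n1Cc1ccccc1.[Cu:4]<-1(<-[n]2ccccc2-c2[n]1cccc2)[N:2]1CCCC1=O>>[Cu:4]<-1(<-[n]2c(cccc2)-c2cccc[n]12)([c:1]1cc2c(cc1)oc(=O)n(c2=S)Cc1ccccc1)([N:2]1C(=O)CCC1)[I:3]`. Both energies and geometries were obtained with a neural network potential, OrbMol v2. The first task in this answer is to name the event. What happens here is the cleavage of an aryl-halogen bond at a neutral copper complex, an oxidative addition. Next comes what sits on the metal. In the starting complex Cu4 bears bipyridine and a deprotonated pyrrolidinone. The bipyridine holds Cu4 through its ring nitrogens, and the pyrrolidinone, a lactam ring, holds it through N2, the nitrogen beside the carbonyl carbon. Arrows in the drawing mark ligands that give both electrons of the bond. That mark sits on the bipyridine nitrogens and is absent from Cu4-N2.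

The organic partner is a benzoxazine, a benzene ring fused to a heterocycle that carries a carbonyl, a thiocarbonyl and, on its nitrogen, a benzyl group. C1 belongs to the benzene ring, and I3 is the iodine on it. As the drawing has it, Cu4-C1 and Cu4-I3 form while C1-I3 breaks. The product form then holds bipyridine, the lactam, the aryl group and I3 together on Cu4.

The drawing leaves some matters open, and a good candidate puts them as questions. Where does the aryl halide sit at the start? The two molecules lie together as one complex at the start, and at the start the aryl halide lies beside the complex and is not bound to Cu4, so the barrier holds its whole approach. Which spin does the complex carry? The complex was taken as a singlet throughout. How far do the moving atoms travel? C1-I3 goes from 2.09 Å through 2.47 Å at the saddle point to 3.01 Å. How does the metal take up the fragments? Cu4-C1 is 2.00 Å in the transition state and 1.90 Å in the product form, and Cu4-I3 moves from 2.49 Å at the saddle point to 2.48 Å in the product form. What does the lactam nitrogen do meanwhile? At the saddle point Cu4-N2 is 1.98 Å, in the product form 1.90 Å. What happens to the angles at Cu4? The angle C1-Cu4-I3 is 66° at the transition state and 86° in the product form, and the angle N2-Cu4-C1 runs from 93° in the transition state to 85° in the product form.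

With the shape in hand, the energies remain. OrbMol v2 aims to copy ωB97M-V/def2-TZVPD; a small network trained at that level on similar steps corrected the electronic energies. Zero-point energy is left out of the electronic energies. The zero is the starting form, with gas-phase electronic energy. The step demands a climb of 30.6 kcal/mol to the saddle point. The barrier starts from a single arrangement and conformer of the partners, and a lower one is not ruled out. The end lies 25.7 kcal/mol above the start, and the product form faces a return barrier of 4.9 kcal/mol. At the end of this step one nitrogen of the chelating ligand is held only loosely by copper.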